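Question: for the fragmentation `C=[CH:9][O:1][NH:8][CH2:6][OH:2]>>[O-:1][NH+:8]=[CH2:6].C=[CH:9][OH:2]`, follow the changing bonds along the computed path and state where the transition state lies and how high the barrier is.

Answer. The reactant `C=[CH:9][O:1][NH:8][CH2:6][OH:2]` is a chain. C9 is the inner carbon of a vinyl group and is bonded to O1. O1 is bonded to N8, which carries one hydrogen. N8 is bonded to the methylene carbon C6, and C6 carries the hydroxyl oxygen O2. The products are `[O-:1][NH+:8]=[CH2:6]`, which keeps O1, N8 and C6, and `C=[CH:9][OH:2]`, in which the vinyl carbon C9 holds the hydroxyl group.

Comparing the two sides gives the bond changes. The bond C9-O2 forms. The bond C6-O2 breaks, and the bond C9-O1 breaks. The bond C6-N8 rises to a double bond in the drawn product. In effect the hydroxyl group moves from C6 to C9, and the vinyl carbon exchanges one oxygen for the other. The atoms C9, O1, N8, C6 and O2 are the reacting atoms, and at the transition state they form a ring of five atoms.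

Three questions are open. How do the three oxygen bonds stand at the points along the path? Where on the path does the transition state lie? How high is the barrier?

Two conventions are needed for the numbers: bond orders are Wiberg bond orders in the IAO basis, and what follows is electronic energy at B3LYP-D3(BJ)/def2-SVP in the gas phase wherever nothing else is named, with each barrier counted from the minimum at the reactant end of the path.

The place to look near the reactant end is the contact of O2 with C9, beside the two bonds that O2 and C9 still hold. In the calculation, 23% into the stretch of the path in which the bonds change, the electronic energy at B3LYP-D3(BJ)/def2-SVP in the gas phase stands at 51.5 kcal/mol above the minimum at the reactant end of the path; C9-O2 is 1.81 Å long (bond order 0.34), C6-O2 is 1.47 Å long (0.89), C9-O1 is 1.54 Å long (0.88).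

The next thing to ask is where each of the three bonds passes the middle of its own change. For the new bond, C9-O2 reaches half of its change at 36% of the stretch of the path in which the bonds change. For the two bonds that are given up, C9-O1 reaches half of its change at 47% of that stretch, and C6-O2 reaches half of its change at 59% of that stretch.

Now the position of the top. On the computed path the transition state lies at 51% of that stretch, and judged by how far the bond changes have come, the transition state is central. As for intermediates or separate phases, the path runs in one stage.

The height of the top answers the third question. The path itself shows a barrier in electronic energy above the minimum at the reactant end of the path at B3LYP-D3(BJ)/def2-SVP in the gas phase that comes to 70.5 kcal/mol. A single-point energy on the same geometries yields a barrier in electronic energy above the minimum at the reactant end of the path at ωB97M-V/def2-TZVP//B3LYP-D3(BJ)/def2-SVP in the gas phase that comes to 69.7 kcal/mol.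

What remains is the product end, where the two fragments are to be checked for any residual contact of C6 with O2 and of C9 with O1. There, 97% into the stretch of the path in which the bonds change, the electronic energy at B3LYP-D3(BJ)/def2-SVP in the gas phase stands at 34.0 kcal/mol above the minimum at the reactant end of the path; C9-O2 is 1.37 Å long (bond order 1.05), C6-O2 is 2.21 Å long (0.07), C9-O1 is 2.28 Å long (0.07).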